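`C=CC[N+:5](=[CH2:7])[O-:1].Cl[C:4]#[CH:3]>>C=CC[N:5]1[CH2:7][C:4](Cl)=[CH:3][O:1]1`

`C=CC[N+:5](=[CH2:7])[O-:1].C[C:4]#[CH:3]>>C=CC[N:5]1[CH2:7][C:4](C)=[CH:3][O:1]1`

The two reactions drawn here belong to one class: read from left to right, each is a 1,3-dipolar cycloaddition of a nitrone to an alkyne.

The single change between the two structures is the group on C4: a chlorine atom in the chloro member, a methyl group in the methyl member. That group sits directly on a reacting atom: C4 is the alkyne carbon that receives the new bond to C7. The nitrone is identical in both members: N5 carries a positive formal charge, an allyl group, a double bond to the methylene carbon C7, and O1, which carries a negative formal charge. The partner is a terminal alkyne, with the triple bond C4-C3 and a hydrogen on C3. Two bonds form, C7-C4 and O1-C3, and none is drawn as breaking. C7-N5 drops to a single bond, and C4-C3 is drawn as a double bond in the products. Each product is a neutral five-membered ring running O1, C3, C4, C7, N5, with the allyl group on N5 and the chlorine atom or methyl group on C4.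

A gap is called only where it is larger than 1.0 kcal/mol; the energies in both media rest on the geometries optimised in the gas phase; the zero of both barriers is the separated molecules; the numbers compared are electronic energies at B3LYP-D3(BJ)/def2-SVP.

The barriers in the gas phase are 7.7 kcal/mol for the chloro member and 10.3 kcal/mol for the methyl member; the chloro member's is the lower by 2.6 kcal/mol.

In a conductor-like polarizable continuum model of toluene, the chloro member has a barrier of 9.2 kcal/mol and the methyl member one of 12.2 kcal/mol: the two lie 3.0 kcal/mol apart, and the chloro member has the lower barrier.

Between the gas phase and the conductor-like model of toluene the two barriers move by +1.5 kcal/mol (the chloro member) and +1.9 kcal/mol (the methyl member); the gap between the two, counted as the methyl member's barrier less the chloro member's, changes from +2.6 kcal/mol to +3.0 kcal/mol, by 0.4 kcal/mol.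

Across 266 counted pairs of 274 reactions in this class, the same change of medium moves a barrier by 2.2 kcal/mol in the median and a pair's gap by 0.2 kcal/mol, sizes without sign; eight of ten gaps move by 0.4 kcal/mol or less; counted over the 183 pairs whose gap is called in the gas phase: the same order in the conductor-like model of toluene in 173, the other order in none, too close to call in 10; this pair is one of those counted.

When a further pair of the class is taken up, carry the gap over from the gas phase to the conductor-like model of toluene unchanged and allow 0.4 kcal/mol, which covers eight cases of ten; a barrier by itself moves by 2.2 kcal/mol in the median, at least twice as far as a gap (0.2 kcal/mol); these numbers leave aside how near the continuum model comes to the truth.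

With 0.4 kcal/mol, the move of this pair's gap lies within the 0.4 kcal/mol that eight of ten keep; and the order stands: the lower barrier is the chloro member's in the gas phase and in the conductor-like model of toluene.

How often such an estimate holds was counted on some computed cases of the class; for further cases it may hold less often.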